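`[CH2:1]=[S+:4][O-:8].c1coc(C[C:7]#[CH:2])n1`

Five atoms make up the ring in which the bonds of this step change: C1, S4 and O8 on one partner, C2 and C7 on the other. The reaction as drawn is `[CH2:1]=[S+:4][O-:8].c1coc(C[C:7]#[CH:2])n1>>c1coc(C[C:7]2=[CH:2][CH2:1][S:4][O:8]2)n1`. As drawn, from left to right, this step is a 1,3-dipolar cycloaddition of a sulfine (a thiocarbonyl oxide) to an alkyne.

On the left, `[CH2:1]=[S+:4][O-:8]` carries C1 as a methylene end joined to S4 by a double bond, with a formal positive charge on S4 and a formal negative charge on O8. In `[CH:2]#[C:7]Cc1ncco1` the triple bond joins C2, which bears a hydrogen, to C7, which carries the methylene group leading to the heterocycle. On the right, two bonds form, C1-C2 and O8-C7, and they close a new ring that holds C1, C2, C7, O8 and S4. C1-S4 drops to a single bond. C2-C7, a triple bond on the left, stands as a double bond on the right. The formal charges on S4 and O8 are gone from the drawing, and the side chain on C7 stays outside the new ring.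

Two matters stay open at this stage: the place of the transition state on the path, and the sequence in which C1-C2 and O8-C7 change. What follows is electronic energy at B3LYP-D3(BJ)/def2-SVP in the gas phase, with each barrier counted from the complex of the two partners, wherever nothing else is named. Bond orders are Wiberg bond orders in the IAO basis and charges are IAO charges. The path runs in one stage.

The atoms to watch are C1 and C2, and O8 and C7. In the calculation, at 4% of the stretch of the path in which the bonds change, the electronic energy at B3LYP-D3(BJ)/def2-SVP in the gas phase is 11.0 kcal/mol above the complex of the two partners, with C1-C2 at 2.58 Å (bond order 0.07), O8-C7 at 2.55 Å (0.06).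

Where does the transition state lie? The transition state is reached at 33% of the stretch of the path in which the bonds change. How high does it stand? The calculation finds a barrier that comes to 18.7 kcal/mol in electronic energy above the complex of the two partners at B3LYP-D3(BJ)/def2-SVP in the gas phase. Beside it stands a barrier that comes to 25.4 kcal/mol in electronic energy above the complex of the two partners at ωB97M-V/def2-TZVP//B3LYP-D3(BJ)/def2-SVP in the gas phase. How far have the two forming bonds changed there? At the transition state the two forming bonds stand, on average, at 29% of their change in bond order; under 40% counts as early and over 60% as late, so it is early; the per cent of the stretch measures something else, the place on the way.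

Do C1-C2 and O8-C7 change together or one after the other? Along the path C1-C2 changes before O8-C7. C1-C2 reaches half of its change at 40% of the stretch of the path in which the bonds change, and O8-C7 reaches half of its change at 57% of that stretch.

The same two bonds, C1-C2 and O8-C7, are the ones to read again. At 50% of the stretch of the path in which the bonds change, the electronic energy at B3LYP-D3(BJ)/def2-SVP in the gas phase is 12.2 kcal/mol above the complex of the two partners, with C1-C2 at 1.87 Å (bond order 0.70), O8-C7 at 2.17 Å (0.44). From the point at 50% of that stretch the energy has 71.5 kcal/mol yet to fall to the minimum at the product end of the path. For the step as a whole, the calculation arrives at a -59.3 kcal/mol reaction energy in electronic energy between the minima at the two ends of the path at B3LYP-D3(BJ)/def2-SVP in the gas phase. The def2-SVP basis is too small for the bonds of oxidised sulfur. B3LYP-D3(BJ)/def2-SVP puts this step's reaction energy too low: on the same geometries ωB97M-V/def2-TZVP gives -49.5 kcal/mol.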